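The first thought on seeing `COC(=O)C[C:6](=[O:10])[CH:1]=[C:5]=[O:7].C[C:3]#[CH:9]>>COC(=O)C[c:6]1[o:10][c:3](C)[cH:9][c:5](=[O:7])[cH:1]1` would go to the central ketene carbon C5 as the electrophilic end of the cumulene. As drawn, from left to right, this step is a [4+2] cycloaddition of an alpha-oxoketene with an alkyne to a 4H-pyran-4-one. Partner A is `COC(=O)C[C:6](=[O:10])[CH:1]=[C:5]=[O:7]`, which bears C1, C5, C6, O7 and O10, and partner B is `[CH:9]#[C:3]C`, which bears C3 and C9.

Reading partner A from the left, a methyl ester sits on a methylene group, and that methylene is attached to the ketone carbon C6, which carries O10. C6 is joined to C1, which bears one hydrogen, and C1 is joined to the ketene carbon C5, which carries O7. Partner B has its methyl group on C3, and C9 is the end that bears hydrogen. Two bonds form, C5-C9 and O10-C3. The product is a six-membered ring.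

The forecaster reasoned that the methyl group on C3 would feed electron density into the triple bond. It reasoned that C9 would then be the more nucleophilic end and that positive character should build on C3 beside the methyl. The forecaster pictured C9 attacking C5 with O10 closing onto C3 later. The forecaster expected a transition state with C5-C9 well advanced and O10-C3 still long. The forecaster concluded that one bond barely started and the other short of its final length should put the transition state early on the path. For the height of the climb the forecaster judged that the alkyne would offer only weak donation and that the ketene would have to bend at C5. It concluded that both should add to the barrier.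

Now to the saddle point itself, which is what I want to see as someone who makes molecules. The calculation locates it with a single imaginary frequency of 429i cm-1. On the carbon-carbon side, the optimised structure has a C5-C9 distance of 1.99 Å at the transition state. The forecast of 2.05 Å for C5-C9 came out 0.06 Å too long, which counts as a hit. The oxygen side shows an O10-C3 distance of 2.33 Å. The forecast of 2.65 Å for O10-C3 came out 0.32 Å too long. For scale, there is a C5-C9 distance of 1.47 Å at the product end of the path and an O10-C3 distance of 1.36 Å.

Distances only go so far, and the next question is how much bond is there at that point. The bond orders are of Wiberg's kind, in the IAO basis and the charges are IAO charges, at B3LYP-D3(BJ)/def2-SVP. On that measure the saddle point has C5-C9 with a bond order of 0.39 at the transition state and O10-C3 with a bond order of 0.13. C5-C9 stands at 37% of its change in bond order, and O10-C3 stands at 12% of its change in bond order. On average the two forming bonds stand at 24% of their change in bond order. Turning to where the saddle point sits along the path, the blind forecast that the transition state would be early holds: the saddle point is early. As for the sequence, along the path C5-C9 changes before O10-C3, and along the path the bonds change in one stage.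

Next comes the flow of charge between the two molecules. Partner B has given up 0.22 e of charge at the transition state, and partner A has taken up 0.22 e of charge at the transition state. The frontier orbitals stand beside that: the gap from the HOMO of partner B to the LUMO of partner A at B3LYP-D3(BJ)/def2-SVP, 5.7 eV, is smaller than the gap from the HOMO of partner A to the LUMO of partner B at B3LYP-D3(BJ)/def2-SVP, 8.5 eV.

The energy is what decides whether I would care to try a step, so it comes at the end. What follows is electronic energy at ωB97M-V/def2-TZVP on geometries from B3LYP-D3(BJ)/def2-SVP in the gas phase wherever nothing else is named, with each barrier counted from the separated molecules. Across the whole step the calculation gives a reaction energy of -57.2 kcal/mol in electronic energy between the separate, relaxed molecules of the two sides at ωB97M-V/def2-TZVP//B3LYP-D3(BJ)/def2-SVP in the gas phase. Going from the gas phase to the SMD (solvation model based on density) continuum model of acetonitrile at B3LYP-D3(BJ)/def2-SVP, in electronic energy, raises the barrier, counted from the separated molecules, by 1.3 kcal/mol. Going from the gas phase to the SMD (solvation model based on density) continuum model of toluene at B3LYP-D3(BJ)/def2-SVP, in electronic energy, moves the barrier, counted from the separated molecules, by 0.6 kcal/mol, which counts as about the same. For the climb itself, with the saddle point and the minima on both sides kept as optimised at B3LYP-D3(BJ)/def2-SVP, the barrier in electronic energy above the separated molecules in the gas phase comes to 13.0 kcal/mol at B3LYP-D3(BJ)/def2-SVP, 16.3 kcal/mol at B3LYP-D3(BJ)/def2-TZVP, 12.4 kcal/mol at PBE0-D3(BJ)/def2-SVP, 14.9 kcal/mol at PBE0-D3(BJ)/def2-TZVP and 20.6 kcal/mol at ωB97M-V/def2-TZVP. The blind forecast of 26.0 kcal/mol for the barrier in electronic energy above the separated molecules at ωB97M-V/def2-TZVP//B3LYP-D3(BJ)/def2-SVP in the gas phase came out 5.4 kcal/mol too high.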